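`Fc1ccccc1[C@:8]12O[C@H:5]([CH:1]=[CH:3]1)[C:9](C(F)(F)F)=[C:7]2C(F)(F)F`

C8 carries a phenyl ring with a fluorine on the ring carbon next to the point of attachment, and it is bonded to the bridging oxygen, to C3 and to C7. C5 carries a hydrogen, and it is bonded to the same oxygen, to C1 and to C9. C1 and C3 each bear one hydrogen and share a double bond. C7 and C9 each bear a trifluoromethyl group and share the second double bond.

What is the skeleton? C8 and C5 are the two bridgeheads of a bicycle, linked by three bridges: the oxygen alone, the pair C1 and C3, and the pair C7 and C9. The oxygen bridge closes two five-membered rings, and the two carbon bridges make up a six-membered ring.

What does the step do to this skeleton? The reaction as drawn is `Fc1ccccc1[C@:8]12O[C@H:5]([CH:1]=[CH:3]1)[C:9](C(F)(F)F)=[C:7]2C(F)(F)F>>Fc1ccccc1-[c:8]1o[cH:5][cH:1][cH:3]1.FC(F)(F)[C:9]#[C:7]C(F)(F)F`.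

Which bonds are lost? C8-C7 and C5-C9 break in the same step. They are the two links between the bridgeheads and the carbon bridge with the trifluoromethyl groups. One ends at the carbon with the aryl group, the other at the carbon with the hydrogen. No new bond forms between atoms that were apart: everything else is a change of order along bonds already present.

What becomes of the two parts? The bridge with the trifluoromethyl groups departs as the alkyne `FC(F)(F)C#CC(F)(F)F`. The oxygen and the other four carbons of the bicycle remain as the five-membered ring of the furan `Fc1ccccc1-c1ccco1`, which keeps the aryl group. Read backwards, the step is the Diels-Alder addition of this furan to this alkyne.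

How high is the saddle point between these structures?

No structure was relaxed in a solvent: each number there rests on single points at the gas-phase geometries and is set against the gas phase; energies are electronic, at B3LYP-D3(BJ)/def2-SVP, the barrier counted from the minimum at the reactant end of the path; 0.5 kcal/mol or less counts as about the same. For the cleavage of C8-C7 and C5-C9 the calculation finds a barrier of 28.1 kcal/mol in the gas phase.

In the conductor-like model acetonitrile raises the barrier by 0.2 kcal/mol and toluene raises it by 0.1 kcal/mol: both count as about the same as in the gas phase. In SMD acetonitrile raises the barrier by 0.6 kcal/mol and toluene raises it by 0.3 kcal/mol: the second counts as about the same as in the gas phase. Which of the two continuum models is used, the conductor-like one or SMD, moves the barrier by no more than 0.5 kcal/mol for either solvent.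

By charge is meant the IAO charge. The labelled atoms are the six carbons of the bicycle as drawn: C8-C7 and C5-C9 break, C8-C3 and C1-C5 rise to double bonds, C3-C1 drops to a single bond, and C9-C7 rises to a triple bond. At the transition state the labelled atoms bear about as much charge, signs aside, as at the reactant end of the path. In every 100 steps computed alike whose labelled atoms bear about as much charge, signs aside, at the transition state, acetonitrile in the conductor-like model lowers the barrier in 46, raises it in 18 and leaves it about the same in 36: this step belongs to the 36 with about the same barrier; in SMD acetonitrile raises this step's barrier. B3LYP-D3(BJ)/def2-SVP puts this step's gas-phase barrier too low: on the same geometries ωB97M-V/def2-TZVP gives 35.2 kcal/mol.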